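`C[C:2](=[O:7])[O:8][CH2:4][CH2:6]c1ncco1>>C[C:2]([OH:7])=[O:8].c1coc([CH:6]=[CH2:4])n1`

`C[C:2](=[O:7])[O:8][CH2:4][CH2:6]c1ccc(Br)cc1>>C[C:2]([OH:7])=[O:8].Brc1ccc([CH:6]=[CH2:4])cc1`

Read from left to right, both reactions drawn here are of one class: each is an ester pyrolysis (syn elimination of an acid from a carboxylic or carbonic ester).

The single change between the two structures is the group on C6: an oxazol-2-yl ring in the oxazol-2-yl member, a 4-bromophenyl ring in the 4-bromophenyl member. The oxazol-2-yl group is a five-membered ring holding one oxygen and one nitrogen, joined to C6 through the ring carbon that lies between them. The 4-bromophenyl group is a benzene ring with bromine on the carbon opposite the point of attachment. Each reactant is an acetate ester: the acyl carbon C2 bears the carbonyl oxygen O7 and the ester oxygen O8, O8 is bonded to the methylene carbon C4, and C4 is bonded to C6, which carries H6. In both members H6-O7 forms, and H6-C6 and C4-O8 break. C6-C4 rises to a double bond, O8-C2 rises to a double bond, and C2-O7 drops to a single bond. At the transition state O7, C2, O8, C4, C6 and H6 form a ring of six atoms. The varied group therefore stands directly on a reacting atom, one that loses its bond to H6. Each member gives acetic acid and an alkene with its double bond between C6 and C4.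

Two barriers that lie 1.0 kcal/mol or less apart count as too close to call; the geometries come from the gas phase for both media; a barrier means, for both members, the height above the reactant at its lowest located minimum; the numbers compared are electronic energies at B3LYP-D3(BJ)/def2-SVP.

The barriers in the gas phase are 42.9 kcal/mol for the oxazol-2-yl member and 45.1 kcal/mol for the 4-bromophenyl member, a gap of 2.2 kcal/mol with the oxazol-2-yl member as the lower.

In a conductor-like polarizable continuum model of acetonitrile one finds a barrier of 43.5 kcal/mol for the oxazol-2-yl member and of 45.5 kcal/mol for the 4-bromophenyl member; between the two lies a gap of 2.0 kcal/mol, the oxazol-2-yl member being the lower.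

With the change of medium the oxazol-2-yl member's barrier moves by +0.6 kcal/mol and the 4-bromophenyl member's by +0.4 kcal/mol; the 4-bromophenyl member's barrier less the oxazol-2-yl member's makes a gap of +2.2 kcal/mol before the change and of +2.0 kcal/mol after, a move of 0.2 kcal/mol.

Across 157 counted pairs of 169 reactions in this class, the median size of a barrier's move is 0.6 kcal/mol, that of a gap's move 0.6 kcal/mol; 1.4 kcal/mol or less is the move of eight gaps in ten; the order that is called in the gas phase, in 105 pairs, stands in the conductor-like model of acetonitrile in 99, is turned round in none and is too close to call in 6; this pair is one of those counted.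

Should a further pair of this class come up, the gap in the conductor-like model of acetonitrile is estimated as the gap in the gas phase, plus or minus 1.4 kcal/mol in eight cases of ten; a barrier's own median move, 0.6 kcal/mol, does not exceed a gap's 0.6 kcal/mol; none of these numbers says how accurate the continuum model is.

This pair's gap moves by 0.2 kcal/mol, within the allowance of 1.4 kcal/mol; the order of the two holds, with the oxazol-2-yl member the lower in the gas phase as in the conductor-like model of acetonitrile.

How often such an estimate holds was counted on some computed cases of the class; for further cases it may hold less often.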